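The reaction as drawn is `C[C:3](C)=[S+:5][O-:9].c1csc([C:6]#[CH:7])c1>>C[C:3]1(C)[S:5][O:9][CH:7]=[C:6]1c1cccs1`. Two methyl groups sit on C3, which is double-bonded to S5, and S5 carries O9. On the other partner the thiophene ring sits on C6, while C7 carries a single hydrogen. C3-C6 and O9-C7 are the new bonds, and the drawn product is a five-membered ring of C3, S5, O9, C7 and C6.

As drawn, from left to right, this step is a 1,3-dipolar cycloaddition of a sulfine (a thiocarbonyl oxide) to an alkyne.

From these structures alone, the forecaster judged the sulfine a moderately reactive dipole and the alkyne a poor dipolarophile. It expected a further cost from joining the dimethyl carbon C3 to C6. The thienyl ring was thought to stabilise the transition state somewhat. For the reaction energy, the forecaster reasoned that trading two pi bonds for two sigma bonds should be strongly favourable. It expected the weak sulfur-oxygen single bond of the product to return part of that gain. It concluded that the step would be clearly exothermic but not extreme.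

To set a scale, unless something else is named, an energy here is an electronic energy at ωB97M-V/def2-TZVP on geometries from B3LYP-D3(BJ)/def2-SVP in the gas phase, and a barrier is counted from the separated molecules. For this saddle point the calculation finds a 24.4 kcal/mol barrier in electronic energy above the separated molecules at ωB97M-V/def2-TZVP//B3LYP-D3(BJ)/def2-SVP in the gas phase. As for the height of the saddle point, the blind forecast of 24.0 kcal/mol for the barrier in electronic energy above the separated molecules at ωB97M-V/def2-TZVP//B3LYP-D3(BJ)/def2-SVP in the gas phase lies 0.4 kcal/mol under the calculated value and counts as a hit.

The same saddle point can be described by other kinds of energy. Zero-point energy enters as a 25.3 kcal/mol barrier in electronic energy with zero-point energy above the separated molecules at ωB97M-V/def2-TZVP//B3LYP-D3(BJ)/def2-SVP in the gas phase. Enthalpy shows a 24.7 kcal/mol barrier in enthalpy above the separated molecules at ωB97M-V/def2-TZVP//B3LYP-D3(BJ)/def2-SVP in the gas phase. The step to free energy brings a 38.5 kcal/mol barrier in free energy (harmonic, 1 atm) above the separated molecules at ωB97M-V/def2-TZVP//B3LYP-D3(BJ)/def2-SVP in the gas phase. Going from electronic energy to free energy (harmonic, 1 atm) at B3LYP-D3(BJ)/def2-SVP in the gas phase raises the barrier, counted from the separated molecules, by 14.1 kcal/mol. Treating the low modes after Grimme yields a 39.2 kcal/mol barrier in free energy (low modes after Grimme, 1 atm) above the separated molecules at ωB97M-V/def2-TZVP//B3LYP-D3(BJ)/def2-SVP in the gas phase.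

The standard state of a free energy for dissolved species is a fixed reference concentration, by convention unit molarity, at which each species is taken to be. On that reference the harmonic treatment has a 36.6 kcal/mol barrier in free energy (harmonic, 1 M) above the separated molecules at ωB97M-V/def2-TZVP//B3LYP-D3(BJ)/def2-SVP in the gas phase. The Grimme treatment has a 37.3 kcal/mol barrier in free energy (low modes after Grimme, 1 M) above the separated molecules at ωB97M-V/def2-TZVP//B3LYP-D3(BJ)/def2-SVP in the gas phase.

So far the count has begun at the separated molecules. The minimum at the reactant end of the path is the complex of the two partners, and the count can begin there as well. From that minimum the climb is a 30.6 kcal/mol barrier in electronic energy above the complex of the two partners at ωB97M-V/def2-TZVP//B3LYP-D3(BJ)/def2-SVP in the gas phase. The free-energy count from the same minimum comes to a 33.0 kcal/mol barrier in free energy (harmonic, 1 atm) above the complex of the two partners at ωB97M-V/def2-TZVP//B3LYP-D3(BJ)/def2-SVP in the gas phase. Counted from the complex of the two partners the barrier in electronic energy at B3LYP-D3(BJ)/def2-SVP in the gas phase is 9.3 kcal/mol higher than counted from the separated molecules. The depth of the complex is no sharp number here: in a double-zeta basis close partners borrow each other's basis functions, and that lowers both the complex and the transition state by a few kcal/mol against the separated molecules.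

The path ends at the five-membered ring. The step has a reaction energy of -40.4 kcal/mol in electronic energy between the minima at the two ends of the path at ωB97M-V/def2-TZVP//B3LYP-D3(BJ)/def2-SVP in the gas phase. The geometry calculation has a reaction energy of -48.8 kcal/mol in electronic energy between the minima at the two ends of the path at B3LYP-D3(BJ)/def2-SVP in the gas phase. The two sides show a reaction energy of -46.7 kcal/mol in electronic energy between the separate, relaxed molecules of the two sides at ωB97M-V/def2-TZVP//B3LYP-D3(BJ)/def2-SVP in the gas phase. The blind forecast of -32.0 kcal/mol for the reaction energy in electronic energy between the separate, relaxed molecules of the two sides at ωB97M-V/def2-TZVP//B3LYP-D3(BJ)/def2-SVP in the gas phase lies 14.7 kcal/mol over the calculated value.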